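`C1CC([CH2:8]/[CH:3]=[CH:6]\[CH:9]=[CH:2]/[CH:10]=[CH2:11])C1>>C1CC(/[CH:8]=[CH:3]/[CH:6]=[CH:9]\[CH:2]=[CH:10]/[CH3:11])C1`

`c1coc([CH2:8]/[CH:3]=[CH:6]\[CH:9]=[CH:2]/[CH:10]=[CH2:11])c1>>c1coc(/[CH:8]=[CH:3]/[CH:6]=[CH:9]\[CH:2]=[CH:10]/[CH3:11])c1`

The two reactions drawn here belong to one class: read from left to right, each is a [1,7]-sigmatropic hydrogen shift.

The cyclobutyl member and the 2-furyl member share a chain of seven carbon atoms, running C8, C3, C6, C9, C2, C10, C11. In each reactant, three double bonds lie along this chain: between C3 and C6, between C9 and C2, and between C10 and C11, with C11 as a methylene end. C8 is a saturated carbon that bears H8. In both reactions H8-C8 breaks and H8-C11 forms, carrying H8 from one end of the chain to the other. In the same step C8-C3, C6-C9 and C2-C10 each rise to a double bond, while C3-C6, C9-C2 and C10-C11 each drop to a single bond. The one group that differs stands directly on C8, the atom whose bond to H8 breaks. In the cyclobutyl member it is a saturated four-membered carbon ring, joined through one ring carbon. In the 2-furyl member it is a five-membered ring of four carbons and one oxygen, joined through the ring carbon next to the oxygen. Each product is a conjugated triene with a methyl group at C11 and the cyclobutyl or 2-furyl group on C8.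

Two barriers that lie 1.0 kcal/mol or less apart count as too close to call; one set of geometries, from the gas phase, serves both media; for either member a barrier is the height above the reactant at its lowest located minimum; the kind of energy and the level stay the same throughout: electronic energy, at B3LYP-D3(BJ)/def2-SVP. In the gas phase the calculation gives 20.7 kcal/mol for the cyclobutyl member and 17.7 kcal/mol for the 2-furyl member: the 2-furyl member has the lower barrier, by 3.0 kcal/mol. In a conductor-like polarizable continuum model of toluene one finds a barrier of 21.1 kcal/mol for the cyclobutyl member and of 18.1 kcal/mol for the 2-furyl member, a gap of 3.0 kcal/mol with the 2-furyl member as the lower. Set against the gas phase, the conductor-like model of toluene moves the cyclobutyl member's barrier by +0.4 kcal/mol and the 2-furyl member's by +0.4 kcal/mol: taken as the 2-furyl member's barrier less the cyclobutyl member's, the gap is -3.0 kcal/mol before the change and after, the same to the tenth. With 164 pairs of 66 reactions of this class counted, a barrier's move has a median size of 0.3 kcal/mol, a gap's move one of 0.1 kcal/mol, and eight of ten gaps move by no more than 0.3 kcal/mol; among the 102 pairs with a called gap in the gas phase the order is the same in the conductor-like model of toluene for 98, the other way round for none and too close to call for 4; this pair is among those counted. If a further pair of this class is in question, the gap in the conductor-like model of toluene is usually found within 0.3 kcal/mol of the gap in the gas phase; a barrier by itself moves by 0.3 kcal/mol in the median, at least twice as far as a gap (0.1 kcal/mol); how true the continuum model is lies outside these numbers. This pair's gap moves by 0.0 kcal/mol, within the allowance of 0.3 kcal/mol; the order of the two holds, with the 2-furyl member the lower in the gas phase as in the conductor-like model of toluene.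

How often such an estimate holds was counted on some computed cases of the class; for further cases it may hold less often.

Outside that comparison, for steps of this kind the more reliable ωB97M-V/def2-TZVP puts the gas-phase barrier about 6 kcal/mol higher than B3LYP-D3(BJ)/def2-SVP does.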